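In `[CH:6]#[N+:7][S-:5].Cc1cccc(/[CH:4]=[N:3]/C)c1>>Cc1cccc([C@@H:4]2[CH:6]=[N:7][S:5][N:3]2C)c1`, C6 of the nitrile sulfide carries a single hydrogen, while C4 of the imine carries one hydrogen and a phenyl ring with a methyl group meta to C4, and N3 carries a methyl group. The step drawn here, read from left to right, is a 1,3-dipolar cycloaddition of a nitrile sulfide to an imine. This way round is one of two ways in which these two partners could add; calculation alone does not settle which way such partners take in an experiment. The left side holds two molecules. The nitrile sulfide `[CH:6]#[N+:7][S-:5]` is an open chain of three heavy atoms, C6, N7 and S5, with a triple bond C6-N7, a formal positive charge on N7 and a formal negative charge on S5. The imine `Cc1cccc(/[CH:4]=[N:3]/C)c1` has a double bond C4-N3. The right side holds one molecule, `Cc1cccc([C@@H:4]2[CH:6]=[N:7][S:5][N:3]2C)c1`, which bears no formal charges and contains a five-membered ring of C4, C6, N7, S5 and N3. Two bonds form: C6-C4 joins the carbon end of the nitrile sulfide to the imine carbon, and S5-N3 joins its sulfur end to the imine nitrogen. No pair of bonded atoms comes apart. C4-N3 drops to a single bond, and C6-N7 is drawn as a double bond on the product side. In the product, C4 has four different substituents, namely hydrogen, the aryl ring, C6 and N3, and is drawn with one defined configuration. A reaction energy is the difference between the separate, relaxed molecules of the two sides; all energies are electronic energies in the gas phase; both levels are run on one set of geometries, from B3LYP-D3(BJ)/def2-SVP. This step's reaction energy is -25.2 kcal/mol at B3LYP-D3(BJ)/def2-SVP and -34.8 kcal/mol at ωB97M-V/def2-TZVP; the shift is -9.6 kcal/mol. In this class, with 69 steps counted, the median shift is -5.4 kcal/mol and eight of ten fall between -6.8 kcal/mol and -4.4 kcal/mol; not among those counted, this step lies under that span. Given a further step of the class, the class's rule gives that step's reaction energy at ωB97M-V/def2-TZVP as the one at B3LYP-D3(BJ)/def2-SVP less 5.4 kcal/mol; 1.4 kcal/mol is the margin (how far that span reaches from its median); what the margin covers is the shift's spread among the counted steps, not the error of either level. On this step: -25.2 kcal/mol less 5.4 kcal/mol gives -30.6 kcal/mol; the calculation at ωB97M-V/def2-TZVP has -34.8 kcal/mol, 4.2 kcal/mol away, outside the margin.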